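What is there to look at before anything is computed? Take the two partners as drawn: `C/[N+:8]([CH2-:2])=[CH:1]\[C:5](C)=O` and `CS[C:3]#[CH:9]`. In the partner with nitrogen, C1 carries the acetyl group, joined through C5, and stands double-bonded to N8. N8 bears a methyl group and the formal positive charge. C2, on the other side of N8, is a methylene end with the formal negative charge and no substituent. In the sulfur partner, C3 carries the methylthio group, while C9 carries a hydrogen. Neither partner has the same thing at both of its reacting ends, and that is where the doubt begins.

Two carbons of one partner have to meet two carbons of the other, and that can happen in two ways. On the path named substituted carbon at substituted carbon, `C/[N+:8]([CH2-:2])=[CH:1]\[C:5](C)=O.CS[C:3]#[CH:9]>>CS[C:3]1=[CH:9][CH2:2][N:8](C)[C@@H:1]1[C:5](C)=O`, C1-C3 forms and C2-C9 forms. The product `CS[C:3]1=[CH:9][CH2:2][N:8](C)[C@@H:1]1[C:5](C)=O` has the acetyl group on C1 and the methylthio group on C3, and these are neighbouring ring atoms. On the path named substituted carbon at unsubstituted carbon, `C/[N+:8]([CH2-:2])=[CH:1]\[C:5](C)=O.CS[C:3]#[CH:9]>>CS[C:3]1=[CH:9][C@H:1]([C:5](C)=O)[N:8](C)[CH2:2]1`, C1-C9 forms and C2-C3 forms. The product `CS[C:3]1=[CH:9][C@H:1]([C:5](C)=O)[N:8](C)[CH2:2]1` has C9 standing between the two substituted ring atoms. Each product as drawn holds a five-membered ring with one nitrogen. C3-C9, drawn triple in `C#CSC`, is drawn double in both, and C1-N8 drops from double to single on both paths.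

What would the structures alone lead one to suppose? The forecaster reasoned that the acetyl group would pull electron density away from C1 and that C2 would be left as the nucleophilic end. It reasoned that the sulfur would push the filled orbital of the alkyne toward C9 and that the empty one would be concentrated on C3. The forecaster expected that C2 would reach for C3 and that C1 would pair with C9. The forecaster judged that the two substituents would get in each other's way on neighbouring ring carbons. The forecaster expected that the substituted carbon at unsubstituted carbon path would have the lower barrier.

What follows is electronic energy at ωB97M-V/def2-TZVP on geometries from B3LYP-D3(BJ)/def2-SVP in the gas phase, with each barrier counted from the separated molecules, wherever nothing else is named. The blind forecast that the substituted carbon at unsubstituted carbon path would have the lower barrier does not hold: the barrier in electronic energy above the separated molecules at ωB97M-V/def2-TZVP//B3LYP-D3(BJ)/def2-SVP in the gas phase on the substituted carbon at substituted carbon path, 1.7 kcal/mol, and that on the substituted carbon at unsubstituted carbon path, 1.4 kcal/mol, are about the same.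

Is anything about the two transition states different, then? By bond order is meant the Wiberg bond order in the IAO basis, at B3LYP-D3(BJ)/def2-SVP. The optimised structures have the acetyl group s-cis on both paths. The transition state is early in both paths.

How far has each new bond come on the substituted carbon at substituted carbon path? C1-C3 has made 15% of its change in bond order at the transition state of the substituted carbon at substituted carbon path, and C2-C9 has made 25% of its change in bond order. On average the two forming bonds stand at 20% of their change in bond order.

And on the other path? C1-C9 has made 23% of its change in bond order at the transition state of the substituted carbon at unsubstituted carbon path, and C2-C3 has made 23% of its change in bond order. C1-C9 and C2-C3 are about equally far along at the transition state of the substituted carbon at unsubstituted carbon path. On average the two forming bonds stand at 23% of their change in bond order at the transition state of the substituted carbon at unsubstituted carbon path.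

Set side by side, the mean share of their change in bond order that the two forming bonds have made at the transition state of the substituted carbon at substituted carbon path, 20%, and that at the transition state of the substituted carbon at unsubstituted carbon path, 23%, are about the same. Does one path keep its two new bonds in closer step? The synchronicity at the transition state of the substituted carbon at substituted carbon path, 0.74, is smaller than that at the transition state of the substituted carbon at unsubstituted carbon path, 0.99.

What of the gap between the barriers themselves? The barrier in electronic energy above the separated molecules at ωB97M-V/def2-TZVP//B3LYP-D3(BJ)/def2-SVP in the gas phase of the substituted carbon at unsubstituted carbon path and that of the substituted carbon at substituted carbon path lie 0.3 kcal/mol apart, which counts as about the same. Does that gap separate the two paths? The substituted carbon at unsubstituted carbon path and the substituted carbon at substituted carbon path lie too close to name a winner.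

How do the two barriers stand with the functional used for the geometries? The barrier in electronic energy above the separated molecules at B3LYP-D3(BJ)/def2-SVP in the gas phase on the substituted carbon at substituted carbon path, -2.0 kcal/mol, and that on the substituted carbon at unsubstituted carbon path, -1.3 kcal/mol, are about the same.

What remains to ask is how the two products compare with the separated partners. The reaction energy in electronic energy between the separate, relaxed molecules of the two sides at ωB97M-V/def2-TZVP//B3LYP-D3(BJ)/def2-SVP in the gas phase on the substituted carbon at substituted carbon path, -76.9 kcal/mol, and that on the substituted carbon at unsubstituted carbon path, -77.8 kcal/mol, are about the same.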